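The forecaster's first thought starts from this drawing: `C[C:4](=[CH2:9])[CH2:5][S@@:1](C)=[N:3]C(=O)c1ccc(Br)cc1>>C[C:4]([CH2:9][N:3](C(=O)c1ccc(Br)cc1)[S:1]C)=[CH2:5]`. The step drawn here, read from left to right, is a [2,3] rearrangement of an allyl sulfilimine to an N-allyl sulfenamide. The forecaster pictured S1, C5, C4, C9 and N3 as one cyclic array in the transition state. It reasoned that the whole change would be concerted.

What does the drawing itself demand? In the reactant, S1 carries a methyl group, the methylene carbon C5 and the nitrogen N3. C4 carries a methyl group and is joined to C5 and to the methylene end C9. The bromobenzoyl group sits on N3 on both sides of the arrow. C5-S1 breaks and C9-N3 forms. C9-C4 drops to a single bond and C4-C5 rises to a double bond. The sulfur-nitrogen bond is drawn double on the left and single on the right, and sulfur keeps its methyl group.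

How high should the barrier be? The forecaster reasoned that a ring-shaped passage would need no charge-separated intermediate. It argued that the methyl group on C4 should help because the new double bond would be more substituted, but that premise is mistaken: the old and new double bonds are equally substituted. The forecaster reasoned that the aroyl group on N3 would delocalize the nitrogen lone pair and lower its nucleophilicity somewhat. It also thought that the same group would make the polarized sulfur-nitrogen double bond more willing to become a single bond. It judged that the system should stay reactive on balance. From these points the forecaster guessed a figure for the barrier.

What should the transition state look like? The forecaster reasoned that the product would gain a stronger carbon-nitrogen bond and a relaxed sulfenamide in exchange for a weak carbon-sulfur bond and a polarized sulfur-nitrogen double bond. It concluded that the step should release energy and that the transition state should be early. It expected C5-S1 to have stretched only in part and C9-N3 to be still long. The forecaster guessed a figure for each of these two distances.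

What height does the calculation find? Unless the sentence names something else, read every energy as electronic energy at ωB97M-V/def2-TZVP on geometries from B3LYP-D3(BJ)/def2-SVP in the gas phase and every barrier as measured from the reactant at its lowest located minimum. The climb to the saddle point comes out as a barrier that comes to 28.6 kcal/mol in electronic energy above the reactant at its lowest located minimum at ωB97M-V/def2-TZVP//B3LYP-D3(BJ)/def2-SVP in the gas phase. The blind forecast of 20.0 kcal/mol for the barrier in electronic energy above the reactant at its lowest located minimum at ωB97M-V/def2-TZVP//B3LYP-D3(BJ)/def2-SVP in the gas phase lies 8.6 kcal/mol under the calculated value. The whole step carries a reaction energy of -16.0 kcal/mol in electronic energy between the reactant and the product, each at its lowest located minimum at ωB97M-V/def2-TZVP//B3LYP-D3(BJ)/def2-SVP in the gas phase.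

What lies between the two ends? The path has a single stage.

How long are the two changing bonds at the saddle point? The optimised structure has C9-N3 measuring 2.35 Å at the transition state. The forecast of 2.15 Å for C9-N3 is 0.20 Å shorter than the calculated value. The path ends with C9-N3 measuring 1.47 Å at the product end of the path. The breaking bond starts with C5-S1 measuring 1.88 Å at the reactant end of the path, and the saddle point has C5-S1 measuring 2.48 Å at the transition state. The forecast of 2.40 Å for C5-S1 is 0.08 Å shorter than the calculated value and counts as a hit.

What do the atoms of the array carry on the way to that point? The charges are IAO charges and the bond orders are of Wiberg's kind, in the IAO basis, at B3LYP-D3(BJ)/def2-SVP. Sulfur has a charge of 0.85 e on S1 at the reactant end of the path, and then a charge of 0.55 e on S1 at the transition state. Nitrogen has a charge of -0.68 e on N3 at the reactant end of the path, and then a charge of -0.56 e on N3 at the transition state. The methylene carbon on sulfur has a charge of -0.35 e on C5 at the reactant end of the path, and then a charge of -0.26 e on C5 at the transition state. The methylene end has a charge of -0.28 e on C9 at the reactant end of the path, and then a charge of -0.21 e on C9 at the transition state.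

How far has the bonding moved at the saddle point? The forming bond shows a bond order of 0.24 for C9-N3, and the breaking bond shows a bond order of 0.37 for C5-S1. Within the allyl carbons the structure has a bond order of 1.41 for C4-C5 and a bond order of 1.51 for C9-C4. C9-N3 stands at 25% of its change in bond order, while C5-S1 stands at 57% of its change in bond order. Along the path C9-N3 lags behind C5-S1. On average the two forming and breaking bonds stand at 41% of their change in bond order at the transition state. The blind forecast that the transition state would be early does not hold: this is a central transition state.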